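`N[C@H:4]1[CH2:7][O:1][C@H:9]1O`

Start with the ring of atoms in which the bonds change: C4, C7, O1 and C9 in `N[C@H:4]1[CH2:7][O:1][C@H:9]1O>>N/[CH:4]=[CH:9]\O.[O:1]=[CH2:7]`. In this step, as in every member of its class, a carbon-carbon bond breaks, a carbon-oxygen bond breaks, a carbon-carbon single bond becomes a double bond and a carbon-oxygen single bond becomes a double bond; the members are steps that start from one molecule, all from two public data sets and recomputed here. Of a structure only the changing bonds, and which of them have an atom in common, decide on membership; 9 non-hydrogen atoms is the largest member's size.

What is the reactant? `N[C@H:4]1[CH2:7][O:1][C@H:9]1O` is one neutral molecule, a saturated four-membered ring of three carbons and one oxygen. What sits on that ring? C4 carries an amino group and one hydrogen, C9 a hydroxyl group and one hydrogen, and C7 two hydrogens; O1 bears nothing beyond its two ring bonds. C4 and C9 are drawn as stereocentres, joined to each other by a ring bond. Which bonds are lost? C4-C7 breaks and C9-O1 breaks, and these two share no atom, so the ring opens into two separate molecules. What is new? C9-C4 rises to a double bond in `N/[CH:4]=[CH:9]\O`, where C4 now bears the amino group and one hydrogen and C9 the hydroxyl group and one hydrogen, with the two groups drawn on the same side of that double bond. C7-O1 rises to a double bond in `[CH2:7]=[O:1]`, formaldehyde, with its two hydrogens on C7.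

Both barriers count from the minimum at the reactant end of the path, at B3LYP-D3(BJ)/def2-SVP, with geometries and harmonic frequencies of that level, as an ideal gas at 298.15 K and 1 atm; in this class one molecule passes through the saddle point. To reach a free energy of activation the electronic barrier is corrected for zero-point energy, for thermal enthalpy and, through minus the temperature times its change, for entropy. This step's barrier is 60.7 kcal/mol in electronic energy and 56.7 kcal/mol in free energy: a correction of -4.0 kcal/mol. A lone molecule gives up neither its translation nor much of its rotation on the way up, so the entropy term stays small: -1.0 kcal/mol. Four in five of 90 counted steps of the class show a correction from -4.6 kcal/mol to -2.7 kcal/mol, median -3.5 kcal/mol; this step's correction lies inside that range. With 3.5 kcal/mol taken off, the electronic barrier met the barrier in free energy within 1.1 kcal/mol in at least four of five counted steps; the same serves for a further step of the class. What the median correction gives here, 57.2 kcal/mol, misses the computed 56.7 kcal/mol by 0.5 kcal/mol: inside the margin.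

How often such an estimate holds was counted on some computed cases of the class; for further cases it may hold less often.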